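Here is the reaction on the board: `C[C@@:3](OC(F)(F)F)([CH2:2][CH:1]=[CH2:8])[CH:6]=[CH2:9]>>C/[C:3](OC(F)(F)F)=[CH:6]/[CH2:9][CH2:8][CH:1]=[CH2:2]`. Start with C3. It carries four different groups: a methyl group, a trifluoromethoxy group, the methylene carbon C2 and the alkene carbon C6. What sits next door? C2 has two hydrogens and is joined to C1, and C1 is double-bonded to the methylene end C8. On the other side, C6 has one hydrogen and is double-bonded to the methylene end C9. So you have a chain of six carbons, C8, C1, C2, C3, C6 and C9, with a double bond at each end and C2-C3 at its centre.

Now read the product side. Where does the methyl group end up? It stays on C3, and so does the trifluoromethoxy group, and no bond to the oxygen changes. C3 is now double-bonded to C6. C2 is now a methylene end, double-bonded to C1. C8 and C9 are joined to each other and sit in the chain as two methylene carbons.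

Which bonds have to change to get there? C2-C3 breaks. C8-C9 forms, and that joins the two old methylene ends. C1-C2 rises to a double bond, and C3-C6 rises to a double bond. C8-C1 drops to a single bond, and C6-C9 drops to a single bond. Count the carbon-carbon double bonds and you find two on each side. What becomes of the stereocentre? C3 is a stereocentre in the reactant, and in the product it is a doubly bonded carbon, so the stereocentre is gone.

What shape do the reacting atoms take at the saddle point? They form a ring of six atoms in a chair. Each number in a solvent rests on single points at the gas-phase geometries, in electronic energy at B3LYP-D3(BJ)/def2-SVP, and is set against the gas phase; the barrier is counted from the minimum at the reactant end of the path; up to 0.5 kcal/mol counts as about the same. How high is the passage through that chair? For this step, the calculation gives a barrier of 31.2 kcal/mol in the gas phase. For acetonitrile, the conductor-like model raises the barrier by 0.5 kcal/mol; SMD raises it by 0.2 kcal/mol: both count as about the same as in the gas phase. For toluene, the conductor-like model raises the barrier by 0.2 kcal/mol; SMD lowers it by 0.2 kcal/mol: both count as about the same as in the gas phase. In the conductor-like model the barrier comes out about the same in acetonitrile and in toluene: 0.3 kcal/mol apart. The charges are IAO charges. The labelled atoms are the six chain carbons C8, C1, C2, C3, C6 and C9, and at them C8-C9 forms, C2-C3 breaks, C1-C2 rises to a double bond, C3-C6 rises to a double bond, C8-C1 drops to a single bond and C6-C9 drops to a single bond. The labelled atoms bear about as much charge, whatever its sign, at the transition state as at the reactant end of the path. Take 100 steps computed alike whose labelled atoms bear about as much charge, signs aside, at the transition state: acetonitrile in the conductor-like model lowers the barrier in 51 of them, leaves it about the same in 33 and raises it in 16; this step is among the 33 with about the same barrier; in SMD acetonitrile leaves this step's barrier about the same.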